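How far does the barrier of this ketene and aldehyde ring closure differ when the same saddle point is taken to other levels of theory?

Let us begin with what the drawing tells us. In the ketene `C[CH:2]=[C:3]=O`, C2 carries a methyl group and one hydrogen and is doubly bonded to C3, and C3 carries the ketene oxygen as well. In the aldehyde `CC(C)(C)OC[CH:4]=[O:9]`, C4 carries one hydrogen and a methylene group, and that methylene group leads through an ether oxygen to a tert-butyl group. O9 is the aldehyde oxygen, doubly bonded to C4.

Now look at the product `CC(C)(C)OC[C@@H:4]1[C@@H:2](C)[C:3](=O)[O:9]1`. The atoms C2, C3, O9 and C4 make up a four-membered ring. Two bonds form in this step, C2-C4 and C3-O9. C2-C3 drops to a single bond, and C4-O9 drops to a single bond. The methyl group stays on C2, the ether chain stays on C4, and C3 keeps its other oxygen as a carbonyl group.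

The drawing takes us that far. How high is the pass between these two sides, and what does a change of level do to that height? The saddle point and the minima on both sides were optimised at B3LYP-D3(BJ)/def2-SVP, and every other level here is a single point on those structures. The level is B3LYP-D3(BJ)/def2-SVP in the gas phase and the energies are given in electronic energy, unless something else is named; a barrier is counted from the separated molecules.

Take the levels in the order of their names: the one sharing the basis set comes at the start, then the two whose names differ in both parts. With the basis set kept, in electronic energy in the gas phase, the change from B3LYP-D3(BJ)/def2-SVP to B3LYP/def2-SVP//B3LYP-D3(BJ)/def2-SVP raises the barrier, counted from the separated molecules, by 4.4 kcal/mol. Changing both parts of the name brings us to the next one: in electronic energy in the gas phase, the change from B3LYP-D3(BJ)/def2-SVP to M06-2X/6-31G(d)//B3LYP-D3(BJ)/def2-SVP raises the barrier, counted from the separated molecules, by 3.6 kcal/mol. For the third of the other levels, in electronic energy in the gas phase, the change from B3LYP-D3(BJ)/def2-SVP to ωB97X-D/6-311+G(d,p)//B3LYP-D3(BJ)/def2-SVP raises the barrier, counted from the separated molecules, by 6.2 kcal/mol.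

Those are the shifts. What are the barriers themselves? The calculation on the optimised structures starts from an 18.6 kcal/mol barrier in electronic energy above the separated molecules at B3LYP-D3(BJ)/def2-SVP in the gas phase. In the same order of levels, next comes a 23.0 kcal/mol barrier in electronic energy above the separated molecules at B3LYP/def2-SVP//B3LYP-D3(BJ)/def2-SVP in the gas phase. Then stands a 22.1 kcal/mol barrier in electronic energy above the separated molecules at M06-2X/6-31G(d)//B3LYP-D3(BJ)/def2-SVP in the gas phase. The series closes with a 24.8 kcal/mol barrier in electronic energy above the separated molecules at ωB97X-D/6-311+G(d,p)//B3LYP-D3(BJ)/def2-SVP in the gas phase.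

And the two ends of the step, the separated ketene and aldehyde on one side and the four-membered ring on the other: how do they lie in energy? The calculation assigns the step a reaction energy of -36.0 kcal/mol in electronic energy between the separate, relaxed molecules of the two sides at B3LYP-D3(BJ)/def2-SVP in the gas phase. Next comes a reaction energy of -31.7 kcal/mol in electronic energy between the separate, relaxed molecules of the two sides at B3LYP/def2-SVP//B3LYP-D3(BJ)/def2-SVP in the gas phase. Then stands a reaction energy of -40.3 kcal/mol in electronic energy between the separate, relaxed molecules of the two sides at M06-2X/6-31G(d)//B3LYP-D3(BJ)/def2-SVP in the gas phase. The series closes with a reaction energy of -36.2 kcal/mol in electronic energy between the separate, relaxed molecules of the two sides at ωB97X-D/6-311+G(d,p)//B3LYP-D3(BJ)/def2-SVP in the gas phase.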